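`N#CC[C:5](CC#N)=[S+:6][O-:4].CO[C:8]#[C:2]C`

The carbon C5 of `N#CC[C:5](CC#N)=[S+:6][O-:4]` carries two cyanomethyl groups, each joined to it through a methylene carbon, and a double bond to S6. S6 bears a formal positive charge and is joined to O4, which bears a formal negative charge. The partner `CO[C:8]#[C:2]C` has a methoxy group on C8 and a methyl group on C2, the two ends of its triple bond. The product side shows the single molecule `CO[C:8]1=[C:2](C)[O:4][S:6][C:5]1(CC#N)CC#N`. The step drawn here, read from left to right, is a 1,3-dipolar cycloaddition of a sulfine (a thiocarbonyl oxide) to an alkyne.

Two bonds form: C5-C8 joins the sulfine carbon to the methoxy-bearing alkyne carbon, and O4-C2 joins the sulfine oxygen to the methyl-bearing alkyne carbon. The double bond between C5 and S6 is gone, as C5-S6 drops to a single bond. The triple bond between C8 and C2 is gone as well, and C8-C2 is drawn as a double bond in the product. A ring of five atoms, C5, S6, O4, C2 and C8, closes. On the product side, C8 holds the methoxy group and C5, while C2 holds the methyl group and O4. C5 has four single bonds, to S6, C8 and the two methylene carbons. The formal charges on S6 and O4 are absent from the product.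

The energies are electronic, in the gas phase; reaction energies are differences between the separate, relaxed molecules of the two sides; only the level of the energy changes: the geometries are those of B3LYP-D3(BJ)/def2-SVP. At B3LYP/def2-SVP this step's reaction energy is -59.0 kcal/mol; at B3LYP-D3(BJ)/def2-SVP it is -69.2 kcal/mol, a shift of -10.2 kcal/mol. Over 679 counted steps of this class, the median shift is -8.7 kcal/mol, with eight of ten between -10.6 kcal/mol and -6.5 kcal/mol; among those counted, this step lies inside that span. For a further step of this class, the class's rule gives its reaction energy at B3LYP-D3(BJ)/def2-SVP as the one at B3LYP/def2-SVP less 8.7 kcal/mol, allowing 2.2 kcal/mol, that span's farthest reach from its median; what the margin covers is the shift's spread among the counted steps, not the error of either level. Worked on this step, -59.0 kcal/mol less 8.7 kcal/mol makes -67.7 kcal/mol; at B3LYP-D3(BJ)/def2-SVP the calculation gives -69.2 kcal/mol, 1.5 kcal/mol away, inside the margin. The def2-SVP basis is too small for the bonds of oxidised sulfur. On the same geometries the more reliable ωB97M-V/def2-TZVP gives this step a reaction energy of -59.7 kcal/mol.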